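Which number is the barrier of this step, when one saddle point seems to carry several?

Let us begin with the bonds, in the reaction as drawn: `Fc1cc(F)cc([C:7]#[N+:6][CH2-:2])c1.CCC[C:9]#[N:8]>>CCC[C:9]1=[N:8][CH2:2][N:6]=[C:7]1c1cc(F)cc(F)c1`. Two bonds have to be made. C7-C9 forms between the carbon that carries the difluorophenyl ring and the carbon of the cyano group. C2-N8 forms between the methylene end and the cyano nitrogen. No bond is drawn as breaking outright. C9-N8 and N6-C7 are each triple on the left of the arrow and double on the right. The propyl chain stays on C9, and the difluorophenyl ring stays on C7. The product holds a five-membered ring. The step drawn here, read from left to right, is a 1,3-dipolar cycloaddition of a nitrile ylide to a cyano group.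

Now to your question. The path from these two molecules to that ring passes one saddle point, and that point has one structure. A barrier, though, is a difference of energies. To quote one, you have to say what kind of energy you mean, where you count from, which level of theory you used and which medium surrounds the molecules. So let us go step by step. How high is the saddle point above the separated molecules? What happens to that number when the level changes and the structures stay? What happens when a continuum surrounds the molecules?

For the height we need a convention: the level is ωB97M-V/def2-TZVP//B3LYP-D3(BJ)/def2-SVP in the gas phase, the energies are given in electronic energy and a barrier is counted from the separated molecules, unless something else is named. The step then faces an 8.6 kcal/mol barrier in electronic energy above the separated molecules at ωB97M-V/def2-TZVP//B3LYP-D3(BJ)/def2-SVP in the gas phase.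

Now the level of theory. Side by side, with the saddle point and the minima on both sides kept as optimised at B3LYP-D3(BJ)/def2-SVP, the barrier in electronic energy above the separated molecules in the gas phase comes to 5.9 kcal/mol at B3LYP-D3(BJ)/def2-SVP, 4.4 kcal/mol at B3LYP-D3(BJ)/6-31G(d), 7.5 kcal/mol at M06-2X/6-31G(d), 9.8 kcal/mol at ωB97X-D/def2-TZVP and 8.6 kcal/mol at ωB97M-V/def2-TZVP. Each of these can also be set against the level that produced the geometries. One comparison goes like this: with B3LYP-D3(BJ)/def2-SVP as the reference, B3LYP-D3(BJ)/6-31G(d)//B3LYP-D3(BJ)/def2-SVP gives a barrier, counted from the separated molecules, that is 1.5 kcal/mol lower, in electronic energy in the gas phase. Next to it, with B3LYP-D3(BJ)/def2-SVP as the reference, M06-2X/6-31G(d)//B3LYP-D3(BJ)/def2-SVP gives a barrier, counted from the separated molecules, that is 1.6 kcal/mol higher, in electronic energy in the gas phase. A third comparison completes the set: with B3LYP-D3(BJ)/def2-SVP as the reference, ωB97X-D/def2-TZVP//B3LYP-D3(BJ)/def2-SVP gives a barrier, counted from the separated molecules, that is 3.9 kcal/mol higher, in electronic energy in the gas phase.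

The medium comes last, with two continuum treatments for each of two solvents. For the first solvent, going from the gas phase to a conductor-like polarizable continuum model of acetonitrile at B3LYP-D3(BJ)/def2-SVP, in electronic energy, raises the barrier, counted from the separated molecules, by 2.4 kcal/mol. Its second treatment gives this: going from the gas phase to the SMD (solvation model based on density) continuum model of acetonitrile at B3LYP-D3(BJ)/def2-SVP, in electronic energy, raises the barrier, counted from the separated molecules, by 2.9 kcal/mol. Turning to the other solvent, going from the gas phase to a conductor-like polarizable continuum model of toluene at B3LYP-D3(BJ)/def2-SVP, in electronic energy, raises the barrier, counted from the separated molecules, by 1.3 kcal/mol. With its second treatment, going from the gas phase to the SMD (solvation model based on density) continuum model of toluene at B3LYP-D3(BJ)/def2-SVP, in electronic energy, raises the barrier, counted from the separated molecules, by 2.1 kcal/mol.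

Where does the step lead, once the ring is closed? The path has a reaction energy that comes to -50.4 kcal/mol in electronic energy between the minima at the two ends of the path at B3LYP-D3(BJ)/def2-SVP in the gas phase. The step shows a reaction energy that comes to -54.4 kcal/mol in electronic energy between the minima at the two ends of the path at ωB97M-V/def2-TZVP//B3LYP-D3(BJ)/def2-SVP in the gas phase.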